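Bonds to make and break, named by label, in `C=[C:1](C)[NH2:3].C[C:4](O)=[C:9](C)C>>C=[C:1](C)[C:4](C)(O)[C:9](C)(C)[NH2:3]`: C4-C1 and C9-N3 form, C1-N3 breaks, and C4-C9 drops to a single bond. The bonds that change in this step: a carbon-carbon bond forms, a carbon-nitrogen bond forms, a carbon-nitrogen bond breaks and a carbon-carbon double bond becomes a single bond; the members of its class, steps that start from two molecules, drawn from a public data set and recomputed here, share this pattern. Membership goes by the changing bonds and by which of them share an atom, not by what else the molecules bear; the largest member has 10 non-hydrogen atoms. Who is who, for later me: the enamine `C=[C:1](C)[NH2:3]` is a three-carbon chain with its double bond running from a methylene end to C1. C1 also bears a methyl group and the amino nitrogen N3, and N3 carries two hydrogens. The enol `C[C:4](O)=[C:9](C)C` has its double bond between C4 and C9. C4 bears a methyl group and a hydroxyl group. C9 bears two methyl groups. Neither C4 nor C9 carries a hydrogen. Neither molecule holds a ring or a formal charge. The enamine brings four non-hydrogen atoms and the enol brings six. The two ends of the enol double bond take different partners: C1 goes to C4, the carbon with the hydroxyl group, and N3 goes to C9, the carbon with the two methyl groups. At the saddle point the reacting atoms C1, N3, C9 and C4 form a ring of four atoms. The product `C=[C:1](C)[C:4](C)(O)[C:9](C)(C)[NH2:3]` is an open-chain amino alcohol, with the oxygen on C4 and the nitrogen on the neighbouring C9. C1 now bears C4 in place of N3. C4 now bears a methyl group, the hydroxyl group, C1 and C9, all through single bonds. C9 now bears two methyl groups, C4 and N3. Geometries from B3LYP-D3(BJ)/def2-SVP; on them electronic energies in the gas phase, barriers from the separated molecules. -10.2 kcal/mol: by so much this step's barrier moves from B3LYP/def2-SVP, 63.6 kcal/mol, to B3LYP-D3(BJ)/def2-SVP, 53.4 kcal/mol. That move has a median of -7.1 kcal/mol in its class (217 steps computed alike) and runs from -9.3 kcal/mol to -5.9 kcal/mol in eight of ten: this step lies under the lower end of that span. For a next step computed alike expect the barrier at B3LYP-D3(BJ)/def2-SVP within 2.2 kcal/mol of its barrier at B3LYP/def2-SVP plus the class's median: it held in eight of ten or more of these steps. With nothing added this step's barriers at B3LYP/def2-SVP and at B3LYP-D3(BJ)/def2-SVP lie 10.2 kcal/mol apart; once the median is added the distance is 3.1 kcal/mol (the sum: 56.5 kcal/mol): outside the allowance. This step belongs to the 217 steps counted.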